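Question: for the rearrangement `[H]/N=[C:2](\N)[N:5](N)[N:8]=[C:6]=O>>[H]/N=[C:2](\N)[C:6](=O)/[N:8]=[N:5]/N`, what would one forecast from the structures alone for the transition state and the barrier, and what does the calculation give?

On seeing the structures, the forecaster thought of a shift of a carbon group along a chain of three atoms. As drawn, C2 is bonded to N5 in the reactant `[H]/N=[C:2](\N)[N:5](N)[N:8]=[C:6]=O` and to C6 in the product `[H]/N=[C:2](\N)[C:6](=O)/[N:8]=[N:5]/N`. The N5-C2 bond breaks and the C2-C6 bond forms. N5 and C6 are both joined to N8, so the four reacting atoms close a ring of four atoms at the transition state.

The forecaster reasoned that the migrating carbon would have to reach the isocyanate carbon at an unfavourable angle. It thought that this carbon would be electrophilic, and it thought that the amidine carbon would turn somewhat nucleophilic once its bond to N5 stretches. The forecaster judged the electronic match reasonable. It reasoned that the lone pairs on the two chain nitrogens would keep the cost under that of a forbidden thermal carbon shift. It still expected that breaking a carbon-nitrogen bond and making a carbon-carbon bond in so tight a ring would be costly, and it expected that the driving force would come only late on the path. The forecaster concluded that the barrier would be high. It pictured a central transition state, with the migrating carbon expected to bridge its old and its new partner about equally. The breaking bond should be somewhat the shorter of the two partial bonds.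

Now the calculation, beginning with the geometry of the saddle point. The optimised structure has a single imaginary frequency of 720i cm-1. In this mode, C2-C6 makes up 77% of the stretching of the two forming and breaking bonds in the imaginary mode. The bond that is being made starts the comparison: the saddle point shows a C2-C6 distance of 1.96 Å at the transition state, and the same contact ends as a C2-C6 distance of 1.53 Å at the product end of the path. For this new bond, the blind forecast of 2.00 Å for C2-C6 at the transition state is 0.04 Å longer than the calculated value and counts as a hit. The bond that is being given up begins as an N5-C2 distance of 1.41 Å at the reactant end of the path and reaches an N5-C2 distance of 1.96 Å at the transition state. The forecast of 1.90 Å for N5-C2 is 0.06 Å shorter than the calculated value and counts as a hit.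

The next question is how far each bond has come. A convention is needed here: bond orders are Wiberg bond orders in the IAO basis and charges are IAO charges, at B3LYP-D3(BJ)/def2-SVP. The four-atom ring carries a C2-C6 bond order of 0.38 at the transition state and an N5-C2 bond order of 0.40. Expressed as progress, C2-C6 has made 41% of its change in bond order, while N5-C2 has made 62% of its change in bond order. Over both bonds, the two forming and breaking bonds have made 51% of their change in bond order on average. On the place of the saddle point along the path, the blind forecast that the transition state would be central holds: this is a central transition state.

What remains is the energy, and for it barriers are counted from the minimum at the reactant end of the path; unless something else is named they are given in electronic energy, in the gas phase, at ωB97M-V/def2-TZVP//B3LYP-D3(BJ)/def2-SVP. The two ends of the path are separated by a -8.1 kcal/mol reaction energy in electronic energy between the minima at the two ends of the path at ωB97M-V/def2-TZVP//B3LYP-D3(BJ)/def2-SVP in the gas phase. The climb to the four-membered saddle point is found as a barrier in electronic energy above the minimum at the reactant end of the path at ωB97M-V/def2-TZVP//B3LYP-D3(BJ)/def2-SVP in the gas phase that comes to 63.0 kcal/mol. As to its height, the blind forecast of 41.0 kcal/mol for the barrier in electronic energy above the minimum at the reactant end of the path at ωB97M-V/def2-TZVP//B3LYP-D3(BJ)/def2-SVP in the gas phase lies 22.0 kcal/mol under the calculated value.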